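A: The forecaster could see the two drawn structures, the list of bonds that change, the method and the medium. It had no energy, no geometry and no bond order from the calculation.
B: Then start from the same place. What do the drawings say?
A: The reactant is `C=[C:6]1O[CH:3]1/[C:8](C)=[C:5](\C)N`. C6 and C3 share a three-membered ring with the oxygen, and C6 also carries an exocyclic methylene group. C3 is attached to C8, which is doubly bonded to C5, and C5 bears a methyl group and the amino group.
B: And the product?
A: `C=[C:6]1O[CH:3]=[C:8](C)[C:5]1(C)N`, a five-membered ring. C3-C6 breaks and C6-C5 forms, while the oxygen remains attached to C3 and C6. In the drawings C3-C8 rises to a double bond and C8-C5 drops to a single bond.
B: How did the forecaster reason toward a barrier?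
A: The forecaster pictured the cleavage as heterolytic, with C3 left short of electrons. It reasoned that the oxygen lone pair and the amino group, acting through C8 and C5, would stabilise that centre. It mistakenly thought that the electron pair left on C6 would spread over the methylene group, but such a vinyl-anion pair is orthogonal to the exocyclic π bond and cannot delocalise into it. The forecaster concluded that such support for the developing charges should keep the barrier moderate.
B: And the geometry of the saddle point?
A: The forecaster expected the ring bond to be largely broken while the new bond would still be long. It judged that advanced breaking, delayed making and a release of energy would balance out, and that the transition state would therefore be central.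
B: Now the calculation. Is there an intermediate on the way?
A: On that, the path runs in one stage. The reacting atoms form a ring of four at the saddle point, which has a single imaginary frequency of 690i cm-1.
B: How long is the new bond there?
A: The optimised structure has C6-C5 at 2.20 Å at the transition state. The forecast of 2.45 Å for C6-C5 was 0.25 Å too long.
B: The ring bond?
A: It starts with C3-C6 at 1.45 Å at the reactant end of the path, and the saddle point shows C3-C6 at 1.76 Å at the transition state. For this distance, the forecast of 2.25 Å for C3-C6 was 0.49 Å too long.
B: Lengths are one gauge. What do the bond orders add?
A: A convention comes with them: the bond orders are of Wiberg's kind, in the IAO basis and the charges are IAO charges. Then C6-C5 has covered 35% of the way to its product bond order at the transition state, and C3-C6 has covered 45% of the way to its product bond order.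
B: And as a mean?
A: The two forming and breaking bonds have made 40% of their change in bond order on average. Regarding the place of the saddle point on the path, the blind forecast that the transition state would be central does not hold: the saddle point is early.
B: That leaves the energies. Counted how?
A: The convention is this: barriers are counted from the minimum at the reactant end of the path; unless something else is named they are given in electronic energy, in the gas phase, at B3LYP-D3(BJ)/def2-SVP. Across the whole step the computation finds a reaction energy in electronic energy between the minima at the two ends of the path at B3LYP-D3(BJ)/def2-SVP in the gas phase that comes to -28.4 kcal/mol.
B: How high is the climb?
A: The calculation gives a barrier in electronic energy above the minimum at the reactant end of the path at B3LYP-D3(BJ)/def2-SVP in the gas phase that comes to 55.5 kcal/mol. The blind forecast of 21.0 kcal/mol for the barrier in electronic energy above the minimum at the reactant end of the path at B3LYP-D3(BJ)/def2-SVP in the gas phase was 34.5 kcal/mol too low.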